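I start with the drawing: `C/[C:5](C1OCCO1)=[S+:2]\[O-:4].C[C:8]#[CH:1]>>C[C@@:5]1(C2OCCO2)[S:2][O:4][C:8](C)=[CH:1]1`. C5 carries a methyl group and a dioxolane ring. S2 sits next to C5 and carries O4. On the alkyne, C8 bears a methyl group and C1 bears a hydrogen. As drawn, from left to right, this step is a 1,3-dipolar cycloaddition of a sulfine (a thiocarbonyl oxide) to an alkyne. C5-C1 and O4-C8 are the new bonds. C5-S2 drops to a single bond, and C1-C8 drops from a triple to a double bond. The drawn product holds a five-membered ring.

How high should the barrier be? The forecaster reasoned that this sulfine would be a reluctant dipole. It thought that the large soft sulfur would leave only a fair orbital match with a plain alkyne. It assumed that propyne would do little to help with only its methyl group. The forecaster argued that C5 would have to reach C1 while holding two groups. The forecaster judged that bonding to the unsubstituted alkyne end would keep the barrier from being worse.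

And the energy of the whole step? The forecaster reasoned that the two new sigma bonds and the relief of charge separation would make the step strongly favourable. It expected the weak sulfur-oxygen bond of the product ring to temper that gain.

Now I need numbers. Unless something else is named, an energy here is an electronic energy at ωB97M-V/def2-TZVP on geometries from B3LYP-D3(BJ)/def2-SVP in the gas phase, and a barrier is counted from the separated molecules. The calculation gives a barrier of 24.0 kcal/mol in electronic energy above the separated molecules at ωB97M-V/def2-TZVP//B3LYP-D3(BJ)/def2-SVP in the gas phase. The blind forecast of 24.0 kcal/mol for the barrier in electronic energy above the separated molecules at ωB97M-V/def2-TZVP//B3LYP-D3(BJ)/def2-SVP in the gas phase came out exactly right, which counts as a hit.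

I leave the bare electronic energy now, one kind at a time. With zero-point energy included, I write down a barrier of 25.1 kcal/mol in electronic energy with zero-point energy above the separated molecules at ωB97M-V/def2-TZVP//B3LYP-D3(BJ)/def2-SVP in the gas phase. For enthalpy I have a barrier of 24.4 kcal/mol in enthalpy above the separated molecules at ωB97M-V/def2-TZVP//B3LYP-D3(BJ)/def2-SVP in the gas phase. Free energy comes next, and I note a barrier of 37.1 kcal/mol in free energy (harmonic, 1 atm) above the separated molecules at ωB97M-V/def2-TZVP//B3LYP-D3(BJ)/def2-SVP in the gas phase.

The treatment after Grimme places each vibration's entropy between that of a harmonic oscillator and that of a free rotor, the softer the vibration the closer to the rotor, while zero-point energy and enthalpy stay harmonic. That treatment yields a barrier of 37.3 kcal/mol in free energy (low modes after Grimme, 1 atm) above the separated molecules at ωB97M-V/def2-TZVP//B3LYP-D3(BJ)/def2-SVP in the gas phase.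

The standard state is my next switch. I get a barrier of 35.2 kcal/mol in free energy (harmonic, 1 M) above the separated molecules at ωB97M-V/def2-TZVP//B3LYP-D3(BJ)/def2-SVP in the gas phase. With the Grimme treatment I arrive at a barrier of 35.4 kcal/mol in free energy (low modes after Grimme, 1 M) above the separated molecules at ωB97M-V/def2-TZVP//B3LYP-D3(BJ)/def2-SVP in the gas phase.

Now I keep the geometries and change the level. With the saddle point and the minima on both sides kept as optimised at B3LYP-D3(BJ)/def2-SVP, the barrier in electronic energy above the separated molecules in the gas phase comes to 13.9 kcal/mol at B3LYP-D3(BJ)/def2-SVP, 19.5 kcal/mol at M06-2X/6-311+G(d,p), 16.8 kcal/mol at M06-2X/6-31G(d), 13.5 kcal/mol at PBE0-D3(BJ)/def2-SVP and 24.0 kcal/mol at ωB97M-V/def2-TZVP. Taking the geometry's own level as the reference, in electronic energy in the gas phase, the change from B3LYP-D3(BJ)/def2-SVP to M06-2X/6-311+G(d,p)//B3LYP-D3(BJ)/def2-SVP raises the barrier, counted from the separated molecules, by 5.5 kcal/mol. Likewise, in electronic energy in the gas phase, the change from B3LYP-D3(BJ)/def2-SVP to M06-2X/6-31G(d)//B3LYP-D3(BJ)/def2-SVP raises the barrier, counted from the separated molecules, by 2.8 kcal/mol. And in electronic energy in the gas phase, the change from B3LYP-D3(BJ)/def2-SVP to PBE0-D3(BJ)/def2-SVP//B3LYP-D3(BJ)/def2-SVP moves the barrier, counted from the separated molecules, by 0.5 kcal/mol, which counts as about the same.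

Solvent comes last. Going from the gas phase to a conductor-like polarizable continuum model of acetonitrile at B3LYP-D3(BJ)/def2-SVP, in electronic energy, raises the barrier, counted from the separated molecules, by 2.7 kcal/mol. Alongside it, going from the gas phase to the SMD (solvation model based on density) continuum model of acetonitrile at B3LYP-D3(BJ)/def2-SVP, in electronic energy, raises the barrier, counted from the separated molecules, by 2.6 kcal/mol. Turning to a second solvent, going from the gas phase to a conductor-like polarizable continuum model of toluene at B3LYP-D3(BJ)/def2-SVP, in electronic energy, raises the barrier, counted from the separated molecules, by 1.5 kcal/mol. Beside that, going from the gas phase to the SMD (solvation model based on density) continuum model of toluene at B3LYP-D3(BJ)/def2-SVP, in electronic energy, raises the barrier, counted from the separated molecules, by 1.7 kcal/mol.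

Where does the step lead? The path ends with a -48.4 kcal/mol reaction energy in electronic energy between the minima at the two ends of the path at ωB97M-V/def2-TZVP//B3LYP-D3(BJ)/def2-SVP in the gas phase. I note a -56.5 kcal/mol reaction energy in electronic energy between the minima at the two ends of the path at B3LYP-D3(BJ)/def2-SVP in the gas phase. I also find a -53.5 kcal/mol reaction energy in electronic energy between the separate, relaxed molecules of the two sides at ωB97M-V/def2-TZVP//B3LYP-D3(BJ)/def2-SVP in the gas phase. The blind forecast of -30.0 kcal/mol for the reaction energy in electronic energy between the separate, relaxed molecules of the two sides at ωB97M-V/def2-TZVP//B3LYP-D3(BJ)/def2-SVP in the gas phase came out 23.5 kcal/mol too high.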